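The diazo compound `CC[C:4](C)=[N+:5]=[N-:8]` carries a methyl group and an ethyl group on C4, the carbon at one end of the chain C4, N5, N8, and N8 at the other end bears no substituent. Formal charges stand on N5, positive, and on N8, negative. The alkyne `FC(F)C[C:6]#[CH:3]` has two different carbons in its triple bond: C3 carries a hydrogen, while C6 carries the difluoroethyl group, a methylene unit joined to a carbon with two fluorines. Two ends of the diazo chain meet two ends of the triple bond, so two pairings are possible, and each closes a five-membered ring.

On the path named substituted carbon at carbon, `CC[C:4](C)=[N+:5]=[N-:8].FC(F)C[C:6]#[CH:3]>>CC[C@@:4]1(C)[N:5]=[N:8][CH:3]=[C:6]1CC(F)F`, C4 bonds to C6 and N8 bonds to C3. The product `CC[C@@:4]1(C)[N:5]=[N:8][CH:3]=[C:6]1CC(F)F` has C4 joined directly to the ring carbon that bears the difluoroethyl group. On the path named substituted carbon at nitrogen, `CC[C:4](C)=[N+:5]=[N-:8].FC(F)C[C:6]#[CH:3]>>CC[C@@:4]1(C)[N:5]=[N:8][C:6](CC(F)F)=[CH:3]1`, C4 bonds to C3 and N8 bonds to C6. In the product `CC[C@:4]1(C)[CH:3]=[C:6](CC(F)F)[N:8]=[N:5]1` the difluoroethyl group stands on the ring carbon joined to N8. C4-N5 drops to a single bond and C3-C6 to a double bond on both paths, and in both products C4 is a quaternary carbon bound to the methyl group, the ethyl group, N5 and a ring carbon.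

The forecaster reasoned that C4 would be the nucleophilic end of the dipole. It reasoned that the two alkyl groups would strengthen that character. It thought that the difluoroethyl group would polarise the triple bond and make C3 the better site for attack by a nucleophilic centre. The forecaster argued that C3 would also be the more accessible carbon. It reasoned that a bond from C4 to C6 would bring the difluoroethyl group next to a quaternary corner in the making. The forecaster judged that a bond from C4 to C3 would avoid this and leave the group beside a nitrogen atom with no substituent. The forecaster expected that the substituted carbon at nitrogen path would have the lower barrier. It thought that the electronic preference should be weak and that the two alkyl groups on C4 should add a further increment. It guessed a definite size for the gap between the two barriers.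

Unless the sentence names something else, read every energy as electronic energy at ωB97M-V/def2-TZVP on geometries from B3LYP-D3(BJ)/def2-SVP in the gas phase and every barrier as measured from the separated molecules. The blind forecast that the substituted carbon at nitrogen path would have the lower barrier holds: the barrier in electronic energy above the separated molecules at ωB97M-V/def2-TZVP//B3LYP-D3(BJ)/def2-SVP in the gas phase on the substituted carbon at nitrogen path, 10.2 kcal/mol, is lower than that on the substituted carbon at carbon path, 12.5 kcal/mol. The size of the gap comes next: the blind forecast of 2.5 kcal/mol for the gap by which the substituted carbon at nitrogen path would lie below the other, both barriers taken in electronic energy above the separated molecules at ωB97M-V/def2-TZVP//B3LYP-D3(BJ)/def2-SVP in the gas phase, came out 0.2 kcal/mol too large, which counts as a hit. In the calculation, the barrier in electronic energy above the separated molecules at ωB97M-V/def2-TZVP//B3LYP-D3(BJ)/def2-SVP in the gas phase of the substituted carbon at nitrogen path lies 2.3 kcal/mol below that of the substituted carbon at carbon path. The substituted carbon at nitrogen path is favoured over the substituted carbon at carbon path, of the paths computed.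

What do the two transition states share? At each of them the reacting atoms form a ring of five atoms, C4, N5, N8, C3 and C6. By bond order is meant the Wiberg bond order in the IAO basis, at B3LYP-D3(BJ)/def2-SVP. Bond by bond, C4-C6 has made 27% of its change in bond order at the transition state of the substituted carbon at carbon path, and N8-C3 has made 23% of its change in bond order. The atoms C4 and N8 take the other partners on the second path: C4-C3 has made 29% of its change in bond order at the transition state of the substituted carbon at nitrogen path, and N8-C6 has made 20% of its change in bond order. With the two saddle points side by side, the mean share of their change in bond order that the two forming bonds have made at the transition state of the substituted carbon at carbon path, 25%, and that at the transition state of the substituted carbon at nitrogen path, 24%, are about the same. On the position along the path, the transition state is early in both paths. The balance between the two forming bonds is a separate question, and here the synchronicity at the transition state of the substituted carbon at carbon path, 0.92, is larger than that at the transition state of the substituted carbon at nitrogen path, 0.82.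

Beyond the saddle points stand the two ring products, and for them the reaction energy in electronic energy between the separate, relaxed molecules of the two sides at ωB97M-V/def2-TZVP//B3LYP-D3(BJ)/def2-SVP in the gas phase on the substituted carbon at nitrogen path, -61.9 kcal/mol, is lower than that on the substituted carbon at carbon path, -60.8 kcal/mol. One further pair of barriers belongs beside these: the barrier in electronic energy above the separated molecules at B3LYP-D3(BJ)/def2-SVP in the gas phase on the substituted carbon at carbon path, 9.4 kcal/mol, is higher than that on the substituted carbon at nitrogen path, 7.0 kcal/mol.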